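Same two molecules, four paths. I start from the diene `FC(F)(F)[C:2]([CH:1]=[CH2:4])=[CH2:7]` and from `O=C/[CH:8]=[CH:6]/Cl`. The trifluoromethyl group stands on C2 of the diene. In the other molecule the aldehyde group stands on C8 and the chlorine on C6. The diene offers its two end carbons, C4 and C7. Two pairings exist. In the para pairing, C4-C8 and C7-C6 form. In the meta pairing, C4-C6 and C7-C8 form. Each pairing comes with two names of shape, exo and endo, and I now have four paths: exo para, endo para, endo meta and exo meta.

Whichever pairing I take, two bonds form and a ring of six atoms closes. C1-C2 rises to a double bond. C4-C1 drops to a single bond, and C2-C7 drops to a single bond. The bond between C6 and C8 drops to a single bond as well. The exo para path ends at `O=C[C@@H]1CC=C(C(F)(F)F)C[C@H]1Cl`, the endo para path at `O=C[C@H]1CC=C(C(F)(F)F)C[C@@H]1Cl`, and the endo meta and exo meta paths at `O=C[C@H]1CC(C(F)(F)F)=CC[C@@H]1Cl`.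

Three things are open. How far have the new bonds come at each transition state? How high is each barrier? Does the pairing or the shape separate the paths?

I need my conventions for bonds and atoms: the charges are IAO charges and the bond orders are of Wiberg's kind, in the IAO basis, at B3LYP-D3(BJ)/def2-SVP. I take the exo para path. The two forming bonds have made 36% of their change in bond order on average at the transition state of the exo para path. On the carbons of the aldehyde side I find C8 with a charge of -0.20 e and C6 with a charge of -0.10 e. Now I need its height. Barriers are counted from the separated molecules; unless something else is named they are given in electronic energy, in the gas phase, at ωB97M-V/def2-TZVP//B3LYP-D3(BJ)/def2-SVP. This path has a barrier on the exo para path of 17.8 kcal/mol in electronic energy above the separated molecules at ωB97M-V/def2-TZVP//B3LYP-D3(BJ)/def2-SVP in the gas phase.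

On to the endo para path. The two forming bonds have made 35% of their change in bond order on average at the transition state of the endo para path. The computed structure has C8 with a charge of -0.19 e and C6 with a charge of -0.11 e. The path comes to a barrier on the endo para path of 16.8 kcal/mol in electronic energy above the separated molecules at ωB97M-V/def2-TZVP//B3LYP-D3(BJ)/def2-SVP in the gas phase.

I switch pairing, with the endo meta path. The two forming bonds have made 34% of their change in bond order on average at the transition state of the endo meta path. I read C8 with a charge of -0.20 e and C6 with a charge of -0.11 e. It shows a barrier on the endo meta path of 16.7 kcal/mol in electronic energy above the separated molecules at ωB97M-V/def2-TZVP//B3LYP-D3(BJ)/def2-SVP in the gas phase.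

Then the exo meta path. The two forming bonds have made 34% of their change in bond order on average at the transition state of the exo meta path. The charges on those carbons are those of C8 with a charge of -0.21 e and C6 with a charge of -0.10 e. It has a barrier on the exo meta path of 17.5 kcal/mol in electronic energy above the separated molecules at ωB97M-V/def2-TZVP//B3LYP-D3(BJ)/def2-SVP in the gas phase.

Now I set the four side by side, with the two endo paths in front of me. In the calculation, the barrier in electronic energy above the separated molecules at ωB97M-V/def2-TZVP//B3LYP-D3(BJ)/def2-SVP in the gas phase of the endo meta path and that of the endo para path lie 0.1 kcal/mol apart, which counts as about the same. The endo meta path and the endo para path lie too close to name a winner. I look at the endo meta and exo para paths next: from the endo meta path to the exo para path the barrier in electronic energy above the separated molecules at ωB97M-V/def2-TZVP//B3LYP-D3(BJ)/def2-SVP in the gas phase goes up by 1.1 kcal/mol, from 16.7 kcal/mol to 17.8 kcal/mol. I pair the remaining two: the barrier in electronic energy above the separated molecules at ωB97M-V/def2-TZVP//B3LYP-D3(BJ)/def2-SVP in the gas phase on the exo meta path, 17.5 kcal/mol, and that on the endo para path, 16.8 kcal/mol, are about the same. Over the four paths I have a range of 1.1 kcal/mol between the lowest and the highest value of the barrier in electronic energy above the separated molecules at ωB97M-V/def2-TZVP//B3LYP-D3(BJ)/def2-SVP in the gas phase in the series.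

What about the transition states themselves? How evenly do the two new bonds develop? In rising order of the synchronicity at the transition state: the endo para path, 0.71; the endo meta path, 0.78, and the exo para path, 0.78, and the exo meta path, 0.83, about the same. Which new bond has come further on the two para paths? At the transition state of the endo para path, C4-C8 is less advanced than C7-C6, and at the transition state of the exo para path, C4-C8 is less advanced than C7-C6. Where do the saddle points stand between the two sides? The transition state is early in all four paths.

One last question: what do the four products come to? In rising order of the reaction energy in electronic energy between the separate, relaxed molecules of the two sides at ωB97M-V/def2-TZVP//B3LYP-D3(BJ)/def2-SVP in the gas phase: the endo meta path, -50.5 kcal/mol, and the exo meta path, -50.5 kcal/mol, and the endo para path, -50.1 kcal/mol, and the exo para path, -50.1 kcal/mol, about the same.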